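The question is how high the barrier of this step lies, how long its two forming bonds are at the transition state, and where the saddle point stands on the path.

The forecaster could see the structures, the bonds that change, the level and the medium; it could see no number of the calculation. The reaction as drawn is `C/[N+:2]([CH2-:6])=[CH:5]/[C:9](C)=[O:7].C/[CH:10]=[CH:3]/C(F)(F)F>>C[N:2]1[CH2:6][C@@H:10](C)[C@H:3](C(F)(F)F)[C@H:5]1[C:9](C)=[O:7]`. As drawn, from left to right, this step is a 1,3-dipolar cycloaddition of an azomethine ylide to an alkene. Partner A is `[CH2-:6]/[N+:2](C)=[CH:5]\[C:9](C)=[O:7]`, which bears N2, C5, C6, O7 and C9, and partner B is `C/[CH:10]=[CH:3]/C(F)(F)F`, which bears C3 and C10. In partner A, N2 carries the formal positive charge and also bears a methyl group. It is bonded to the methylene end C6, which carries the formal negative charge, and to C5, which bears the acetyl group of C9 and O7. In partner B, C3 bears the trifluoromethyl group and C10 bears a methyl group. The two bonds that form are C5-C3 and C6-C10. The drawn product is a five-membered ring that holds one nitrogen.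

The forecaster reasoned that the bare methylene end C6 would carry the nucleophilic character of partner A. It reasoned that the acetyl group would pull charge toward O7 and make C5 the less reactive end. The trifluoromethyl group on C3 was thought to withdraw strongly and to make C10 the point of nucleophilic attack. The forecaster therefore expected C6-C10 to be the shorter forming bond at the transition state, with C5-C3 the longer. The forecaster reasoned that the acetyl group would stabilise partner A and that partner B would be only moderately activated. The forecaster inferred a figure for the barrier from these two points. The forecaster reasoned that two new single bonds and a ring would release a large amount of energy. It concluded that the transition state would be early.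

The calculation takes up these questions one at a time. Along the reaction coordinate, the path runs in one stage. The transition state of this path is exo, with the carbonyl of the acetyl group s-cis to the reacting N2-C5 double bond. Endo and exo go by the alkene's methyl group here, and not by its trifluoromethyl group. The optimised saddle point has a single imaginary frequency of 309i cm-1, and of the stretching of the two forming bonds in the imaginary mode, C5-C3 makes up 24%.

The bond at the acetyl-bearing end comes out with a C5-C3 distance of 2.54 Å at the transition state. The forecast of 2.50 Å for C5-C3 is 0.04 Å shorter than the calculated value and counts as a hit. At the methylene end the optimised structure has a C6-C10 distance of 2.25 Å. The forecast of 2.15 Å for C6-C10 is 0.10 Å shorter than the calculated value and counts as a hit. The finished ring has a C5-C3 distance of 1.58 Å at the product end of the path and a C6-C10 distance of 1.55 Å.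

Bond orders tell how far each change has gone, and charges are IAO charges and bond orders are Wiberg bond orders in the IAO basis, at B3LYP-D3(BJ)/def2-SVP. The saddle point has C5-C3 with a bond order of 0.20 at the transition state and C6-C10 with a bond order of 0.34. The bonds of the two partners include C3-C10 with a bond order of 1.55 and C6-N2 with a bond order of 1.35. Toward the acetyl group come C5-C9 with a bond order of 1.14 and C9-O7 with a bond order of 1.69. C5-C3 has made 21% of its change in bond order, and C6-C10 has made 35% of its change in bond order. On average the two forming bonds stand at 28% of their change in bond order. The blind forecast that the transition state would be early holds: the saddle point is early.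

On charge, partner A has given up 0.13 e of charge at the transition state, and partner B has taken up 0.13 e of charge at the transition state. The orbitals of the two partners include the HOMO of partner A at -5.2 eV at B3LYP-D3(BJ)/def2-SVP and the LUMO of partner B at -0.5 eV at B3LYP-D3(BJ)/def2-SVP. The gap from the HOMO of partner A to the LUMO of partner B at B3LYP-D3(BJ)/def2-SVP, 4.7 eV, is smaller than the gap from the HOMO of partner B to the LUMO of partner A at B3LYP-D3(BJ)/def2-SVP, 6.6 eV.

For the energies, unless the sentence names something else, read every energy as electronic energy at ωB97M-V/def2-TZVP on geometries from B3LYP-D3(BJ)/def2-SVP in the gas phase and every barrier as measured from the separated molecules. Bringing each partner into its geometry at the saddle point has a price: the electronic distortion energy of partner A at B3LYP-D3(BJ)/def2-SVP in the gas phase, 9.7 kcal/mol, and that of partner B, 9.8 kcal/mol, are about the same. Against this stands an electronic interaction energy of -23.1 kcal/mol between the two distorted partners at the transition state at B3LYP-D3(BJ)/def2-SVP in the gas phase. The step as a whole comes to a -57.0 kcal/mol reaction energy between the separate, relaxed molecules of the two sides, in electronic energy at ωB97M-V/def2-TZVP//B3LYP-D3(BJ)/def2-SVP in the gas phase. The climb to the saddle point comes out as a barrier of 10.5 kcal/mol above the complex of the two partners, in electronic energy at ωB97M-V/def2-TZVP//B3LYP-D3(BJ)/def2-SVP in the gas phase. The second figure for the climb is a barrier of 1.9 kcal/mol above the separated molecules, in electronic energy at ωB97M-V/def2-TZVP//B3LYP-D3(BJ)/def2-SVP in the gas phase. The blind forecast of 13.0 kcal/mol for the barrier in electronic energy above the separated molecules at ωB97M-V/def2-TZVP//B3LYP-D3(BJ)/def2-SVP in the gas phase lies 11.1 kcal/mol over the calculated value.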